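The bonds to be made and broken are read off the labelled reaction `COc1ccccc1[N:5]=[C:10]=[N:2]C.[O:7]=[CH:3][OH:1]>>COc1ccccc1[NH:5]/[C:10](=[N:2]/C)[O:7][CH:3]=[O:1]`. As drawn, from left to right, this step is an addition of a carboxylic acid to a carbodiimide over a ring of six, giving the O-acylisourea. N5-H1 and C10-O7 are the two new bonds on the product side, and O1-H1 is the bond that is gone. On the left stand the carbodiimide `C[N:2]=[C:10]=[N:5]c1ccccc1OC` and formic acid `[O:7]=[CH:3][OH:1]`; on the right stands a single molecule, `C/[N:2]=[C:10](/[NH:5]c1ccccc1OC)[O:7][CH:3]=[O:1]`. In the carbodiimide, the central carbon C10 carries no hydrogen and is doubly bonded to N5 and to N2. N2 bears a methyl group. N5 bears a benzene ring, and the ring carbon adjacent to the one bonded to N5 carries a methoxy group. In formic acid, C3 bears a hydrogen, a double bond to O7 and a single bond to O1, and O1 bears H1. H1 passes from O1 to N5, which in the product has three single bonds: to the former H1, to the ring carbon and to C10. N5-C10 drops to a single bond. O7, the doubly bonded oxygen of the acid, is the atom that joins C10, and in the product it links C10 to C3. O7-C3 drops to a single bond, and C3-O1 rises to a double bond. O1, the hydroxyl oxygen of the acid, ends as the carbonyl oxygen of a formyl group on O7. C10 in the product has three neighbours, N5, O7 and N2, and its bond to N2 is drawn double. Each reaction energy is taken between the separate, relaxed molecules of the two sides; one set of geometries, optimised at B3LYP-D3(BJ)/def2-SVP, serves both levels; the comparison is of electronic energies in the gas phase. This step's reaction energy is -15.0 kcal/mol at M06-2X/def2-TZVP and -15.6 kcal/mol at ωB97M-V/def2-TZVP: the reaction energy shifts by -0.6 kcal/mol. In this class, with 71 steps counted, the shift has a median of -1.1 kcal/mol, eight of ten from -1.4 kcal/mol to -0.8 kcal/mol; this step, one of those counted, lies over that span. For a further step of this class, the class's rule gives that step's reaction energy at ωB97M-V/def2-TZVP as the one at M06-2X/def2-TZVP less 1.1 kcal/mol; 0.3 kcal/mol is the margin (how far that span reaches from its median); it is the shift's spread that the margin measures: how near either level comes to the true value is another matter. For this step the rule yields -15.0 kcal/mol less 1.1 kcal/mol, that is -16.1 kcal/mol; the calculation at ωB97M-V/def2-TZVP has -15.6 kcal/mol, 0.5 kcal/mol away, outside the margin; taken over unchanged, the value at M06-2X/def2-TZVP would lie 0.6 kcal/mol from the one at ωB97M-V/def2-TZVP.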